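Notes to self, chloroketene plus aldehyde. Start with what is drawn. In `O=[C:1]=[CH:6]Cl` the carbon C6 bears a chlorine and one hydrogen and is doubly bonded to C1, the central carbon of the ketene, and C1 also bears the outer oxygen. In `COc1ccccc1[CH:8]=[O:4]` the carbon C8 is the aldehyde carbon: it bears one hydrogen and the aryl ring, and that ring has a methoxy group ortho to C8. O4 is the aldehyde oxygen.

Now the connections. The overall change is `O=[C:1]=[CH:6]Cl.COc1ccccc1[CH:8]=[O:4]>>COc1ccccc1[C@@H:8]1[C@@H:6](Cl)[C:1](=O)[O:4]1`. C6-C8 is a new bond and C1-O4 is a new bond. C6-C1 drops to a single bond, and C8-O4 drops to a single bond. C1 stays a carbonyl carbon with its outer oxygen, C6 keeps its chlorine and hydrogen, and C8 keeps its hydrogen and the aryl ring. Walking round the new ring from C8 gives C6, then C1, then O4, then back to C8. The product is a lactone with a four-membered ring.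

Where is the fork, then? The bond list is identical for both paths. The two products differ only in the arrangement at C8, with C6 drawn the same way in each. One product is the trans lactone, `COc1ccccc1[C@H]1OC(=O)[C@@H]1Cl`, and the other is the cis lactone, `COc1ccccc1[C@@H]1OC(=O)[C@@H]1Cl`. The two paths go by those names, the trans lactone path and the cis lactone path.

For tracking the new bonds, one convention to note: bond orders are Wiberg bond orders in the IAO basis, at B3LYP-D3(BJ)/def2-SVP. That leaves several open questions. Does one new bond run ahead of the other at the saddle point, and is it the same bond on each path? How high is each barrier, and what gap separates them? Do the two products differ in reaction energy?

Take the trans lactone path up to its saddle point, looking at the bond between the ketene carbon and the aldehyde oxygen. In the optimised structure, C1-O4 stands at 57% of its change in bond order at the transition state of the trans lactone path. Now the same bond on the other path, where C1-O4 stands at 51% of its change in bond order at the transition state of the cis lactone path.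

On to the energies. What follows is electronic energy at ωB97M-V/def2-TZVP on geometries from B3LYP-D3(BJ)/def2-SVP in the gas phase wherever nothing else is named, with each barrier counted from the separated molecules. Both paths start from the same pair of molecules, and the two barriers can be set straight beside each other: from the trans lactone path to the cis lactone path the barrier in electronic energy above the separated molecules at ωB97M-V/def2-TZVP//B3LYP-D3(BJ)/def2-SVP in the gas phase goes up by 3.4 kcal/mol, from 13.0 kcal/mol to 16.4 kcal/mol. For the verdict, the trans lactone path is favoured over the cis lactone path, of the paths computed.

What sets the two saddle points apart? Start with the carbon-oxygen bond, where the share of its change in bond order that C1-O4 has made at the transition state of the trans lactone path, 57%, is larger than that at the transition state of the cis lactone path, 51%. Next, the order of the two new bonds on each path. Here at the transition state of the trans lactone path, C6-C8 is less advanced than C1-O4. The cis lactone path gets the same question, and there C1-O4 is further along than C6-C8 at the transition state of the cis lactone path.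

Where do the saddle points lie along the paths as a whole? In the calculation, the transition state is early in both paths. Set the two structures side by side on the remaining measures of progress, and the two paths are about the same in the mean share of their change in bond order that the two forming bonds have made, the share of its change in bond order that C6-C8 has made and the synchronicity, all at the transition state.

Then the products, the question left open above. For the two lactones, the reaction energy in electronic energy between the separate, relaxed molecules of the two sides at ωB97M-V/def2-TZVP//B3LYP-D3(BJ)/def2-SVP in the gas phase on the trans lactone path, -37.1 kcal/mol, and that on the cis lactone path, -37.0 kcal/mol, are about the same.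

One thing to keep next to the gap in the barriers: the barrier in electronic energy above the separated molecules at B3LYP-D3(BJ)/def2-SVP in the gas phase on the trans lactone path, 6.5 kcal/mol, is lower than that on the cis lactone path, 10.3 kcal/mol.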